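In the reaction `CCOC(=O)c1cnc[c:2]([N:7]=[N+:4]=[N-:9])[n:1]1>>CCOC(=O)c1cnc[c:2]2[n:7][n:4][n:9][n:1]12`, an azide group sits on C2 and the ring nitrogen N1 is bonded directly to C2. The other neighbour of N1 is the ring carbon that carries the ester group. The ring of the reactant is six-membered and holds two nitrogen atoms. N1-N9 is the new bond, and the drawing marks no bond as breaking. The product has a five-membered ring fused to the six-membered ring. The step drawn here, read from left to right, is an azide-tetrazole ring closure.

The forecaster reasoned that N9 must first turn toward N1. It expected the azide chain to bend strongly as N1 donated its lone pair to N9. The barrier should carry both costs. For the reaction energy the forecaster argued that the ester group would withdraw density from N1. That should disfavour the closed form. N1 was expected to become a positively polarised bridgehead there. The forecaster expected the closed form to lie above the open azide, with nothing polar around it to help.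

Here the level is ωB97M-V/def2-TZVP//B3LYP-D3(BJ)/def2-SVP in the gas phase, energies are told in electronic energy and a barrier is measured from the reactant at its lowest located minimum, save where something else is named. For the closure the calculation gives a 21.0 kcal/mol barrier at ωB97M-V/def2-TZVP//B3LYP-D3(BJ)/def2-SVP in the gas phase, in electronic energy, above the reactant at its lowest located minimum. On the height of the saddle point, the blind forecast of 26.0 kcal/mol for the barrier in electronic energy above the reactant at its lowest located minimum at ωB97M-V/def2-TZVP//B3LYP-D3(BJ)/def2-SVP in the gas phase was 5.0 kcal/mol too high.

The series of energies continues with a 20.4 kcal/mol barrier at ωB97M-V/def2-TZVP//B3LYP-D3(BJ)/def2-SVP in the gas phase, in electronic energy with zero-point energy, above the reactant at its lowest located minimum. Enthalpy then gives a 19.8 kcal/mol barrier at ωB97M-V/def2-TZVP//B3LYP-D3(BJ)/def2-SVP in the gas phase, in enthalpy, above the reactant at its lowest located minimum. The free energy of activation is the difference in Gibbs free energy between the saddle point and the reactant, the quantity that enters a rate expression. The harmonic treatment gives a 21.2 kcal/mol barrier at ωB97M-V/def2-TZVP//B3LYP-D3(BJ)/def2-SVP in the gas phase, in free energy (harmonic, 1 atm), above the reactant at its lowest located minimum. A different treatment of the low modes gives a 21.1 kcal/mol barrier at ωB97M-V/def2-TZVP//B3LYP-D3(BJ)/def2-SVP in the gas phase, in free energy (low modes after Grimme, 1 atm), above the reactant at its lowest located minimum. The change of standard state gives a 21.2 kcal/mol barrier at ωB97M-V/def2-TZVP//B3LYP-D3(BJ)/def2-SVP in the gas phase, in free energy (harmonic, 1 M), above the reactant at its lowest located minimum and a 21.1 kcal/mol barrier at ωB97M-V/def2-TZVP//B3LYP-D3(BJ)/def2-SVP in the gas phase, in free energy (low modes after Grimme, 1 M), above the reactant at its lowest located minimum.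

Turning to the level of theory, level after level on the same structures (the saddle point and the minima on both sides, from B3LYP-D3(BJ)/def2-SVP), the barrier in electronic energy above the reactant at its lowest located minimum in the gas phase reads 21.7 kcal/mol at B3LYP-D3(BJ)/def2-SVP, 19.4 kcal/mol at B3LYP/6-31G(d), 23.4 kcal/mol at M06-2X/6-311+G(d,p), 21.8 kcal/mol at M06-2X/6-31G(d) and 21.0 kcal/mol at ωB97M-V/def2-TZVP. Set against the geometry's own level, in electronic energy in the gas phase, the change from B3LYP-D3(BJ)/def2-SVP to B3LYP/6-31G(d)//B3LYP-D3(BJ)/def2-SVP lowers the barrier, counted from the reactant at its lowest located minimum, by 2.3 kcal/mol. In the same comparison, in electronic energy in the gas phase, the change from B3LYP-D3(BJ)/def2-SVP to M06-2X/6-31G(d)//B3LYP-D3(BJ)/def2-SVP moves the barrier, counted from the reactant at its lowest located minimum, by 0.1 kcal/mol: the two values count as about the same. The third comparison is this one: in electronic energy in the gas phase, the change from B3LYP-D3(BJ)/def2-SVP to M06-2X/6-311+G(d,p)//B3LYP-D3(BJ)/def2-SVP raises the barrier, counted from the reactant at its lowest located minimum, by 1.7 kcal/mol.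

The solvent models come last. At B3LYP-D3(BJ)/def2-SVP, in electronic energy, a conductor-like polarizable continuum model of toluene in place of the gas phase moves the barrier, counted from the reactant at its lowest located minimum, by 0.3 kcal/mol: the two values count as about the same, and at B3LYP-D3(BJ)/def2-SVP, in electronic energy, the SMD (solvation model based on density) continuum model of toluene in place of the gas phase lowers the barrier, counted from the reactant at its lowest located minimum, by 1.1 kcal/mol. With the second solvent, at B3LYP-D3(BJ)/def2-SVP, in electronic energy, a conductor-like polarizable continuum model of acetonitrile in place of the gas phase moves the barrier, counted from the reactant at its lowest located minimum, by 0.6 kcal/mol: the two values count as about the same, and at B3LYP-D3(BJ)/def2-SVP, in electronic energy, the SMD (solvation model based on density) continuum model of acetonitrile in place of the gas phase lowers the barrier, counted from the reactant at its lowest located minimum, by 1.7 kcal/mol.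

The path leads on to the product. The closure has a reaction energy of 0.3 kcal/mol at ωB97M-V/def2-TZVP//B3LYP-D3(BJ)/def2-SVP in the gas phase, in electronic energy, between the reactant and the product, each at its lowest located minimum. It also has a reaction energy of 0.3 kcal/mol at ωB97M-V/def2-TZVP//B3LYP-D3(BJ)/def2-SVP in the gas phase, in electronic energy, between the minima at the two ends of the path. The calculation adds a reaction energy of 5.5 kcal/mol at B3LYP-D3(BJ)/def2-SVP in the gas phase, in electronic energy, between the minima at the two ends of the path. The blind forecast of 3.0 kcal/mol for the reaction energy in electronic energy between the reactant and the product, each at its lowest located minimum at ωB97M-V/def2-TZVP//B3LYP-D3(BJ)/def2-SVP in the gas phase was 2.7 kcal/mol too high.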